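The bonds to make and rework, by label, in `CC(C)/[C:3](=[N:9]\C)[N:6]=[N+:4]=[N-:8]>>CC(C)[c:3]1[n:9](C)[n:8][n:4][n:6]1`: N9-N8, C3-N6, N9-C3, N6-N4 and N4-N8. The step drawn here, read from left to right, is an azide-tetrazole ring closure.

Left side first. `C/[N:9]=[C:3](/[N:6]=[N+:4]=[N-:8])C(C)C` is an open-chain azide: the three nitrogens N6, N4 and N8 form a chain, and that chain hangs off C3 through N6. Formal charges as drawn: plus on N4, minus on N8. C3 has three neighbours: N6, N9 through a double bond, and the central carbon of an isopropyl group. N9 has C3 on one side and a methyl group on the other.

Now the right side. `CC(C)[c:3]1[n:6][n:4][n:8][n:9]1C` is a tetrazole, and it is neutral as drawn, with no formal charges left on any atom. Its ring has five atoms, four of them nitrogen and one carbon. Walking round it: C3, N9, N8, N4, N6, and back to C3. Every atom on the left reappears on the right, and nothing leaves.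

Between the two sides, the one new connection is N9-N8: N8, the end of the azide chain, closes onto N9, the nitrogen with the methyl group. No connection between atoms breaks as drawn. The rest is a reshuffling of bond orders on the same skeleton. Drawing the ring with alternating double bonds, C3-N6 rises to a double bond. N9-C3 drops to a single bond, and so does N6-N4. N4-N8 is drawn double on both sides of the arrow.

What sits on the reacting atoms: C3 bears the isopropyl group, left and right, and has no hydrogen on either side. That group is joined through its central carbon, which holds two methyl groups and one hydrogen. N9 bears its methyl group, left and right. Note to self: keep the methyl group on N9 apart from the two inside the isopropyl group. N8, N4 and N6 bear no group at all on either side. C3 is the atom where the azide chain and N9 meet, and both N6 and N9 stay on it from left to right. In the tetrazole the two groups therefore stand on adjacent ring atoms, C3 and N9.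

At B3LYP-D3(BJ)/def2-SVP in the gas phase: electronic energies, counted from the minimum at the reactant end of the path; a bond's progress is the share made of its change in Wiberg bond order between the path's two ends. 13.3 kcal/mol is the barrier, -17.0 kcal/mol the reaction energy. The saddle point has N9-N8 at 2.18 Å (bond order 0.33). There the forming bond has come 24% of its way; in its class, 382 steps computed alike, the median is 36% and eight of ten lie between 23% and 39%: this step lies at the lower edge of that span. Up to a reaction energy of +0.9 kcal/mol, their median, these steps make up the half with the lower reaction energies, with saddle points at a median of 25%; the other half at 38%: in this class the bonds have come less far at the saddle points of the steps with the lower reaction energies; this step is of the half with the lower reaction energies. Three classes computed alike, in the order of their median reaction energies, each with that median and with the median of how far the bonds have come at its saddle points: an addition of a singlet carbene to an alkyne (a cyclopropene forms), 45 steps: -66.8 kcal/mol, 26%; a 4 pi electrocyclic ring closure of a pentadienyl cation, 43 steps: -19.5 kcal/mol, 29%; this step's class, 382 steps: +0.9 kcal/mol, 36%. At the more reliable ωB97M-V/def2-TZVP the median reaction energy for this step's class would be about -5 kcal/mol in place of +0.9 kcal/mol, so over half of the steps counted for it are downhill, not uphill.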